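The reactant `C/[N:5]=[CH:4]/[CH:1]=[CH:3]\[O:2][C:9](=O)c1ccc(C#N)cc1` carries a methyl group on N5 and a para-cyanobenzoyl group on O2; the product `C[N:5](/[CH:4]=[CH:1]\[CH:3]=[O:2])[C:9](=O)c1ccc(C#N)cc1` carries both groups on N5.

As drawn, from left to right, this step is a 1,5-shift of an acyl group from oxygen to nitrogen.

What is each molecule? The reactant is an imine and an enol ester in one molecule, with the imine carbon C4 joined through C1 to the enol carbon C3. The product is an amide and an aldehyde in one molecule, with N5 as the amide nitrogen and C3 as the aldehyde carbon. The two are isomers, with the same atoms on both sides.

Which bonds are new, and which are gone? N5-C9 is the new bond, between the imine nitrogen and the carbonyl carbon of the acyl group. O2-C9 is the bond that is lost, the link from the enol oxygen to that same carbon. Between N5 and O2 the double bonds change places: N5-C4 drops to a single bond, C4-C1 rises to a double bond, C1-C3 drops to a single bond, and C3-O2 rises to a double bond.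

What else is drawn at these atoms? C4, C1 and C3 each bear one hydrogen. In the reactant the methyl group on N5 is drawn trans to C1 across N5-C4, and C4 and O2 are drawn cis across C1-C3. In the product N5 and C3 are drawn cis across C4-C1.

The geometries, the harmonic frequencies and the energies all come from one level, B3LYP-D3(BJ)/def2-SVP in the gas phase; the two reaction energies told here are taken between the reactant and the product, each at its lowest located minimum, as the product side's energy less the reactant side's; throughout this class one molecule becomes another.

The electronic reaction energy of this step, -5.6 kcal/mol, becomes -5.2 kcal/mol with zero-point energy: the correction amounts to +0.4 kcal/mol.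

The correction is a change in zero-point energy, the energy that every vibration keeps even at absolute zero: no molecule is gained or lost here, so the correction reflects stiffer or softer vibrations, not more or fewer of them.

Across all classes, over 14,077 computed steps in which one molecule becomes another (none larger than 26 non-hydrogen atoms), the median of the corrections is 0.0 kcal/mol and four in five fall between -0.9 kcal/mol and +1.8 kcal/mol; without a class to go by, the estimate is the electronic reaction energy itself, give or take 1.8 kcal/mol.

Among 156 counted steps of this class the median correction is +0.8 kcal/mol; +0.3 kcal/mol to +1.3 kcal/mol holds four in five; this step lies inside that range.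

For a further step of the class: add 0.8 kcal/mol to its electronic reaction energy to obtain the one with zero-point energy; margin 0.5 kcal/mol, that range's farthest reach from its median; such a margin covers the correction alone and says nothing of how accurate either reaction energy is.

This step by the coarser rule: -5.6 kcal/mol unchanged, against -5.2 kcal/mol from the calculation, a gap of 0.4 kcal/mol, inside that rule's margin of 1.8 kcal/mol.

The class's rule yields -5.6 kcal/mol plus 0.8 kcal/mol, that is -4.8 kcal/mol, and leaves 0.4 kcal/mol to the computed -5.2 kcal/mol: inside the class's margin of 0.5 kcal/mol; of the two rules neither lands nearer.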